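`CO[C:10]1=[CH:2][C@@H:9]2[C:5](=O)[O:3][C@H:6]1[C:4](SC)=[C:7]2C`

Must C9-C5 and C6-O3 both break in this step? Read the reaction as drawn and answer it yourself: `CO[C:10]1=[CH:2][C@@H:9]2[C:5](=O)[O:3][C@H:6]1[C:4](SC)=[C:7]2C>>CO[c:10]1[cH:2][cH:9][c:7](C)[c:4](SC)[cH:6]1.O=[C:5]=[O:3]`. As drawn, from left to right, this step is a retro-Diels-Alder loss of carbon dioxide from the bicyclic adduct of a 2-pyrone and an alkyne. Yes: C9-C5 and C6-O3 are the two bonds lost. What stands on the left? A bicyclic molecule with bridgeheads C9 and C6, each carrying one hydrogen and joined by three two-atom bridges. One bridge is C2 and C10, another is C7 and C4, each pair linked by a double bond, and the third is C5 and O3. C10 bears a methoxy group, C4 a methylsulfanyl group, C7 a methyl group and C2 a hydrogen. C5 is a carbonyl carbon bonded to C9, and O3 is bonded to C6. What leaves? Carbon dioxide, made up of C5, its carbonyl oxygen and O3, and O3-C5 rises to a double bond. And the other product? A benzene ring, with the ring order C10, C2, C9, C7, C4, C6. Does any new connection appear between atoms unconnected on the left? None does. C9-C2, C9-C7, C10-C6 and C6-C4, drawn single on the left, gain double-bond character as ring bonds of the benzene, and C2-C10 and C7-C4, drawn double on the left, are ring bonds of it too. All energies are electronic energies in the gas phase; one set of geometries, optimised at B3LYP-D3(BJ)/def2-SVP, serves both levels; each reaction energy is taken between the separate, relaxed molecules of the two sides. At M06-2X/def2-TZVP this step's reaction energy is -42.3 kcal/mol; at ωB97M-V/def2-TZVP it is -38.9 kcal/mol: a shift of +3.4 kcal/mol. Among the 367 steps counted for this class, shifts run from +2.4 kcal/mol to +3.2 kcal/mol in eight cases of ten, with a median of +2.7 kcal/mol; this step is among those counted and lies over that span. With a further step of this class in hand, add 2.7 kcal/mol to its reaction energy at M06-2X/def2-TZVP to estimate the one at ωB97M-V/def2-TZVP, give or take 0.5 kcal/mol, as far as that span reaches from the median; such a margin covers the move from one level to the other and says nothing of the error left at the second. For this step the rule yields -42.3 kcal/mol plus 2.7 kcal/mol, that is -39.6 kcal/mol, against -38.9 kcal/mol at ωB97M-V/def2-TZVP, 0.7 kcal/mol away, outside the margin.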